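`CC(=O)c1ccc([C:9]2=[C:2](Cl)[C:5](=[O:8])[C:4](=[O:3])[O:7]2)cc1>>CC(=O)c1ccc([C:9]([C:2](Cl)=[C:5]=[O:8])=[O:7])cc1.[C-:4]#[O+:3]`

`COc1ccc([C:9]2=[C:2](Cl)[C:5](=[O:8])[C:4](=[O:3])[O:7]2)cc1>>COc1ccc([C:9]([C:2](Cl)=[C:5]=[O:8])=[O:7])cc1.[C-:4]#[O+:3]`

As drawn, from left to right, either reaction is a loss of carbon monoxide from a furan-2,3-dione to an alpha-oxoketene.

What stays the same in the 4-acetylphenyl member and the 4-methoxyphenyl member is the core: a five-membered ring of four carbon atoms and one oxygen atom, with a chlorine atom and an aryl group as its substituents and two adjacent ring carbonyl groups. Around the ring, O7 is bonded to C4 and C9; C4 carries O3 as a carbonyl oxygen and is bonded to C5, which carries O8 in the same way; C5 is bonded to C2, the atom that bears the chlorine; and C2 shares the ring's one carbon-carbon double bond with C9. In each member two bonds break, O7-C4 and C4-C5, and none forms as drawn. O7-C9 rises to a double bond, C5-C2 rises to a double bond, C4-O3 rises to a triple bond, and C2-C9 drops to a single bond. The products are carbon monoxide, made up of C4 and O3, and the alpha-oxoketene, in which C9 bears O7 as a ketone oxygen and C2, C5 and O8 make up the ketene unit. The one group that is changed is on the phenyl ring attached to C9: an acetyl group in the 4-acetylphenyl member, a methoxy group in the 4-methoxyphenyl member, in each case on the ring carbon opposite the one bonded to C9. C9 breaks neither of the two bonds, and it is a neighbour of O7, an atom that does lose one. The acetyl or methoxy group is separated from C9 by the phenyl ring and is bonded to none of the labelled atoms.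

The numbers compared are electronic energies in the gas phase; the two barriers have one kind of zero: the reactant at its lowest located minimum; two barriers that lie 1.0 kcal/mol or less apart count as too close to call; no structure is optimised anew for either level: the geometries are those of B3LYP-D3(BJ)/def2-SVP. The barriers at B3LYP-D3(BJ)/def2-SVP are 35.0 kcal/mol for the 4-acetylphenyl member and 36.6 kcal/mol for the 4-methoxyphenyl member; between the two lies a gap of 1.6 kcal/mol, the 4-acetylphenyl member being the lower. The 4-acetylphenyl member's barrier stands at 31.3 kcal/mol and the 4-methoxyphenyl member's at 33.1 kcal/mol at B3LYP-D3(BJ)/def2-TZVP; the 4-acetylphenyl member's is the lower by 1.8 kcal/mol. Set against B3LYP-D3(BJ)/def2-SVP, B3LYP-D3(BJ)/def2-TZVP moves the 4-acetylphenyl member's barrier by -3.7 kcal/mol and the 4-methoxyphenyl member's by -3.5 kcal/mol; the gap, the 4-methoxyphenyl member's barrier less the 4-acetylphenyl member's, goes from +1.6 kcal/mol to +1.8 kcal/mol: a move of 0.2 kcal/mol. Among 345 counted pairs that 238 reactions of the class form, 3.4 kcal/mol is the median size of a barrier's move and 0.2 kcal/mol that of a gap's; eight of ten gaps move by 0.7 kcal/mol or less; among the 196 pairs with a called gap at B3LYP-D3(BJ)/def2-SVP the order is the same at B3LYP-D3(BJ)/def2-TZVP for 179, the other way round for none and too close to call for 17; the count holds this pair too. Should a further pair of this class come up, the estimate of the gap at B3LYP-D3(BJ)/def2-TZVP is the gap at B3LYP-D3(BJ)/def2-SVP, to within 0.7 kcal/mol in eight cases of ten; a barrier by itself moves by 3.4 kcal/mol in the median, at least twice as far as a gap (0.2 kcal/mol); what is counted is how the change of level carries through a pair, not the error of either level. Worked on this pair: a move of 0.2 kcal/mol, within the 0.7 kcal/mol that eight of ten keep; the order of the two holds, with the 4-acetylphenyl member the lower at B3LYP-D3(BJ)/def2-SVP as at B3LYP-D3(BJ)/def2-TZVP.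

How often such an estimate holds was counted on some computed cases of the class; for further cases it may hold less often.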